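`Br[c:8]1[cH:4][cH:3]o[cH:5]1.CC/[CH:2]=[CH:9]/[N+](=O)[O-]`

What has to be known before a barrier can be quoted? Start with the ring in which the bonds change: at the transition state the reacting atoms C2, C3, C4, C8, C5 and C9 form a ring of six, in the exo arrangement. The furan `Br[c:8]1[cH:4][cH:3]o[cH:5]1` carries bromine on C8 and offers C3 and C5, the two carbons next to its oxygen. The nitroalkene `CC/[CH:2]=[CH:9]/[N+](=O)[O-]` offers C2, which bears the ethyl group, and C9, which bears the nitro group. Two bonds form: C3-C2 is a new bond, and C5-C9 is a new bond. C2-C9 drops to a single bond, and so do C3-C4 and C8-C5, while C4-C8 rises to a double bond. The product is the oxygen-bridged bicycle `CC[C@@H]1[C@@H]([N+](=O)[O-])[C@H]2O[C@@H]1C=C2Br`.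

How high is the saddle point, and in which kind of energy is that height counted? A convention comes before any number: unless something else is named, an energy here is an electronic energy at ωB97M-V/def2-TZVP on geometries from B3LYP-D3(BJ)/def2-SVP in the gas phase, and a barrier is counted from the separated molecules. Under it the climb comes out as a barrier of 18.9 kcal/mol in electronic energy above the separated molecules at ωB97M-V/def2-TZVP//B3LYP-D3(BJ)/def2-SVP in the gas phase.

What does the bare electronic energy leave out? Zero-point energy is the vibrational energy that a molecule keeps even in its lowest vibrational state. With it included, the computed value is a barrier of 20.1 kcal/mol in electronic energy with zero-point energy above the separated molecules at ωB97M-V/def2-TZVP//B3LYP-D3(BJ)/def2-SVP in the gas phase. Which number stands for the enthalpy? The same saddle point then shows a barrier of 19.5 kcal/mol in enthalpy above the separated molecules at ωB97M-V/def2-TZVP//B3LYP-D3(BJ)/def2-SVP in the gas phase. And the free energy? Here the step has a barrier of 33.6 kcal/mol in free energy (harmonic, 1 atm) above the separated molecules at ωB97M-V/def2-TZVP//B3LYP-D3(BJ)/def2-SVP in the gas phase. How are the low modes treated? With the other treatment one obtains a barrier of 34.3 kcal/mol in free energy (low modes after Grimme, 1 atm) above the separated molecules at ωB97M-V/def2-TZVP//B3LYP-D3(BJ)/def2-SVP in the gas phase. Which standard state is meant? In the other standard state the result is a barrier of 32.4 kcal/mol in free energy (low modes after Grimme, 1 M) above the separated molecules at ωB97M-V/def2-TZVP//B3LYP-D3(BJ)/def2-SVP in the gas phase.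

Next question: what do other levels say on the same geometries? Side by side, on the geometries optimised at B3LYP-D3(BJ)/def2-SVP, the saddle point's and those of the minima on both sides, the barrier in electronic energy above the separated molecules in the gas phase comes to 15.6 kcal/mol at B3LYP-D3(BJ)/def2-SVP, 15.2 kcal/mol at M06-2X/6-31G(d), 19.4 kcal/mol at M06-2X/def2-TZVP, 15.0 kcal/mol at PBE0-D3(BJ)/def2-TZVP and 18.9 kcal/mol at ωB97M-V/def2-TZVP. Against the geometry's own level, in electronic energy in the gas phase, the change from B3LYP-D3(BJ)/def2-SVP to M06-2X/6-31G(d)//B3LYP-D3(BJ)/def2-SVP moves the barrier, counted from the separated molecules, by 0.4 kcal/mol, which counts as about the same. With the other basis, in electronic energy in the gas phase, the change from B3LYP-D3(BJ)/def2-SVP to M06-2X/def2-TZVP//B3LYP-D3(BJ)/def2-SVP raises the barrier, counted from the separated molecules, by 3.8 kcal/mol. For the third functional, in electronic energy in the gas phase, the change from B3LYP-D3(BJ)/def2-SVP to PBE0-D3(BJ)/def2-TZVP//B3LYP-D3(BJ)/def2-SVP moves the barrier, counted from the separated molecules, by 0.6 kcal/mol, which counts as about the same.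

Finally, what does a surrounding medium do to the number? For toluene, going from the gas phase to a conductor-like polarizable continuum model of toluene at B3LYP-D3(BJ)/def2-SVP, in electronic energy, moves the barrier, counted from the separated molecules, by 0.3 kcal/mol, which counts as about the same, and going from the gas phase to the SMD (solvation model based on density) continuum model of toluene at B3LYP-D3(BJ)/def2-SVP, in electronic energy, moves the barrier, counted from the separated molecules, by 0.4 kcal/mol, which counts as about the same. For acetonitrile, going from the gas phase to a conductor-like polarizable continuum model of acetonitrile at B3LYP-D3(BJ)/def2-SVP, in electronic energy, moves the barrier, counted from the separated molecules, by 0.6 kcal/mol, which counts as about the same, and going from the gas phase to the SMD (solvation model based on density) continuum model of acetonitrile at B3LYP-D3(BJ)/def2-SVP, in electronic energy, moves the barrier, counted from the separated molecules, by 0.6 kcal/mol, which counts as about the same.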